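I start with what the forecaster could see. It saw the two drawn molecules, the product, and the list of bonds that change. It knew the level and the medium. It saw no energy, no length and no bond order from the calculation.

I look at the same drawings. Partner A is `[CH:2]#[N+:6][O-:1]`, which bears O1, C2 and N6, and partner B is `CC(=O)OC[CH:5]=[C:4](C)C`, which bears C4 and C5. In partner A the oxygen O1 carries a formal negative charge and the nitrogen N6 a formal positive one. C2 bears one hydrogen. In partner B the carbon C4 carries two methyl groups. C5 carries one hydrogen and the methylene group that leads to the acetate. The product is `CC(=O)OC[C@H:5]1[O:1][N:6]=[CH:2][C:4]1(C)C`. Its ring has five members. Two bonds form: C2-C4 forms and O1-C5 forms. I commit to that and move on.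

Now the forecast. The forecaster reasoned that the two new bonds would close a ring in a single transition state. It thought that C4 was the more encumbered end of the alkene. It reasoned that the two methyl groups push electron density toward C5, so that the filled orbital of the alkene would weigh less on C4. The forecaster concluded that C2 could not come close to C4 at the saddle point. It therefore expected C2-C4 to be noticeably the longer of the two forming bonds and O1-C5 the shorter. On the barrier, the forecaster assumed a base value for the parent dipole with simple alkenes. It expected the mismatch at C4 to add something on top of that value. On the look of the saddle point, the forecaster argued that a strongly exothermic reaction should not have a late transition state. It judged that two partial bonds of intermediate length would make it central.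

That is the forecast. Now the calculation, one item at a time.

I check the shape of the path. Here the path runs in one stage. The reacting atoms form a ring of five atoms at the saddle point, and the optimised structure there has a single imaginary frequency of 431i cm-1.

I take the carbon-carbon contact. The saddle point shows C2-C4 measuring 2.12 Å at the transition state. The forecast of 2.35 Å for C2-C4 was 0.23 Å too long. For scale, the same contact ends as C2-C4 measuring 1.51 Å at the product end of the path.

I turn to the oxygen end. The computed geometry has O1-C5 measuring 2.43 Å at the transition state. On this distance, the forecast of 2.12 Å for O1-C5 was 0.31 Å too short. The finished ring has O1-C5 measuring 1.45 Å at the product end of the path.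

How does the motion across the saddle divide between the two? In the calculation, of the stretching of the two forming bonds in the imaginary mode, C2-C4 makes up 75%.

Next I need an energy, and I fix the convention once: unless something else is named, an energy here is an electronic energy at PBE0-D3(BJ)/def2-TZVP on geometries from B3LYP-D3(BJ)/def2-SVP in the gas phase, and a barrier is counted from the separated molecules.

What does it cost to bring each molecule into its shape at the saddle point? Bending partner A takes an electronic distortion energy of partner A of 21.0 kcal/mol at B3LYP-D3(BJ)/def2-SVP in the gas phase. For the alkene I find an electronic distortion energy of partner B of 8.9 kcal/mol at B3LYP-D3(BJ)/def2-SVP in the gas phase. Against these stands an electronic interaction energy of -18.0 kcal/mol between the two distorted partners at the transition state at B3LYP-D3(BJ)/def2-SVP in the gas phase. At the level of the geometry this goes with a barrier in electronic energy above the separated molecules at B3LYP-D3(BJ)/def2-SVP in the gas phase that comes to 11.8 kcal/mol.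

Then the barrier that the forecast was asked for. The calculation gives a barrier in electronic energy above the separated molecules at PBE0-D3(BJ)/def2-TZVP//B3LYP-D3(BJ)/def2-SVP in the gas phase that comes to 15.5 kcal/mol. As to this height, the blind forecast of 15.0 kcal/mol for the barrier in electronic energy above the separated molecules at PBE0-D3(BJ)/def2-TZVP//B3LYP-D3(BJ)/def2-SVP in the gas phase was 0.5 kcal/mol too low, which counts as a hit.

Where does the reaction end up? The product side lies at a reaction energy of -45.0 kcal/mol in electronic energy between the separate, relaxed molecules of the two sides at PBE0-D3(BJ)/def2-TZVP//B3LYP-D3(BJ)/def2-SVP in the gas phase.

The remaining question is how far the bonds have come at the saddle point. One definition is due here: by bond order is meant the Wiberg bond order in the IAO basis, by charge the IAO charge, at B3LYP-D3(BJ)/def2-SVP. For the carbon-carbon bond, C2-C4 has made 35% of its change in bond order at the transition state. For the oxygen-carbon bond, O1-C5 has made 24% of its change in bond order. I also note that on average the two forming bonds stand at 29% of their change in bond order. The old bonds of the two molecules show a bond order of 2.13 for C2-N6, a bond order of 1.54 for C4-C5 and a bond order of 1.40 for N6-O1. Regarding the position along the path, the blind forecast that the transition state would be central does not hold: this is an early transition state.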